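`C[C@H:3](c1ccc(C(F)(F)F)cc1)/[CH:4]=[CH:6]\[CH:7]=[CH2:2]`

Notes to self on this step. C3 carries H3, a methyl group and an aryl ring with a trifluoromethyl group para to the chain. Its fourth bond goes to C4, the start of a diene chain: C4 is double-bonded to C6, C6 is single-bonded to C7, and C7 is double-bonded to C2, a methylene end. The step as drawn: `C[C@H:3](c1ccc(C(F)(F)F)cc1)/[CH:4]=[CH:6]\[CH:7]=[CH2:2]>>C/[C:3](c1ccc(C(F)(F)F)cc1)=[CH:4]/[CH:6]=[CH:7]\[CH3:2]`. As drawn, from left to right, this step is a [1,5]-sigmatropic hydrogen shift.

Reading the two sides: H3-C3 breaks and H3-C2 forms, so C2 ends up as a methyl group. C3-C4 rises to a double bond, and so does C6-C7. C4-C6 drops to a single bond, and so does C7-C2. The aryl ring and the methyl group stay on C3.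

From the structures one would expect a single cyclic transition state for both bond changes, with H3 partway between C3 and C2. The forecaster reasoned that neither bond change should lead the other, and that the two partial bonds should be of similar strength. It reasoned that H3-C3 and H3-C2 should change together, and that the path should run in one stage with no intermediate or shoulder. The forecaster thought a tertiary benzylic C3 should hold H3 weakly, and that the aryl ring should stabilise that carbon as H3 leaves. The forecaster argued that the long span H3 must cross should still make the shift intrinsically hard. A trisubstituted alkene conjugated with the ring should make the step downhill, and the cyclic geometry should constrain the transition state. The forecaster concluded that the transition state should lie central between reactant and product.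

Now the calculation. The level is B3LYP-D3(BJ)/def2-SVP in the gas phase, the energies are given in electronic energy and a barrier is counted from the minimum at the reactant end of the path, unless something else is named. By bond order is meant the Wiberg bond order in the IAO basis, by charge the IAO charge.

Take H3 and its two carbons, C2 and C3: the point at 2% of the stretch of the path in which the bonds change has an electronic energy at B3LYP-D3(BJ)/def2-SVP in the gas phase of 11.7 kcal/mol above the minimum at the reactant end of the path, with 2.02 Å for H3-C2 (bond order 0.05), 1.11 Å for H3-C3 (0.86).

Does the path run in one stage or more? The blind forecast that the path would run in one stage holds: the path runs in one stage.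

Where does the transition state lie? The transition state comes at 53% of the stretch of the path in which the bonds change. On the bond orders at the saddle point, the blind forecast that the transition state would be central holds: at the transition state the two forming and breaking bonds stand, on average, at 49% of their change in bond order; under 40% counts as early and over 60% as late, so it is central; the per cent of the stretch measures something else, the place on the way.

Do H3-C3 and H3-C2 change together or one after the other? The blind forecast that the two bonds would change together along the path holds: along the path H3-C3 and H3-C2 change together. H3-C3 has made half of its change by 52% of the stretch of the path in which the bonds change, and H3-C2 has made half of its change by 54% of that stretch.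

How high is the saddle point? The calculation gives a barrier of 35.9 kcal/mol above the minimum at the reactant end of the path, in electronic energy at ωB97M-V/def2-TZVP//B3LYP-D3(BJ)/def2-SVP in the gas phase, and beside it stands a barrier of 30.8 kcal/mol above the minimum at the reactant end of the path, in electronic energy at B3LYP-D3(BJ)/def2-SVP in the gas phase. The blind forecast of 32.0 kcal/mol for the barrier in electronic energy above the minimum at the reactant end of the path at B3LYP-D3(BJ)/def2-SVP in the gas phase turned out 1.2 kcal/mol too high, which counts as a hit.

On the other side of the saddle point, look again at H3 between C2 and C3: the point at 96% of the stretch of the path in which the bonds change has an electronic energy at B3LYP-D3(BJ)/def2-SVP in the gas phase of 12.2 kcal/mol above the minimum at the reactant end of the path, with 1.11 Å for H3-C2 (bond order 0.90), 2.04 Å for H3-C3 (0.05). The point at 96% of that stretch is not the path's end: its energy stands 19.1 kcal/mol above the minimum at the product end of the path. The step has a -6.9 kcal/mol reaction energy between the minima at the two ends of the path, in electronic energy at B3LYP-D3(BJ)/def2-SVP in the gas phase.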